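Let us put the step on the board and read it: `Fc1cc(F)cc([C:7]#[N+:4][S-:1])c1.CC(C)(C)[C:9]#[CH:6]>>CC(C)(C)[c:9]1[c:7](-c2cc(F)cc(F)c2)[n:4][s:1][cH:6]1`. On the left, C7 carries the difluorophenyl ring and a triple bond to N4, and N4 carries the terminal sulfur S1. In the alkyne, C9 carries the tert-butyl group and C6 carries a single hydrogen. Two bonds form, C7-C9 and S1-C6. The tert-butyl group and the difluorophenyl ring therefore land on neighbouring carbons. The product as drawn has a five-membered ring that holds sulfur and nitrogen next to each other. As drawn, from left to right, this step is a 1,3-dipolar cycloaddition of a nitrile sulfide to an alkyne.

What can we say from the structures alone? The forecaster reasoned that the dipole was a high-energy species. It thought that two new sigma bonds in exchange for two pi bonds should make the step strongly downhill. And how high is the climb? The forecaster reasoned that a small frontier-orbital gap should give a soft transition state. It reasoned that the tert-butyl group beside the aryl ring should add to the barrier. It thought that the electron-poor aryl ring could help a little and should leave that cost in place. The forecaster concluded that the barrier should lie a bit above the intrinsic value.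

Now we fix the convention: barriers are counted from the separated molecules; unless something else is named they are given in electronic energy, in the gas phase, at ωB97M-V/def2-TZVP//B3LYP-D3(BJ)/def2-SVP. For the saddle point the calculation finds a barrier of 15.1 kcal/mol in electronic energy above the separated molecules at ωB97M-V/def2-TZVP//B3LYP-D3(BJ)/def2-SVP in the gas phase. The blind forecast of 12.0 kcal/mol for the barrier in electronic energy above the separated molecules at ωB97M-V/def2-TZVP//B3LYP-D3(BJ)/def2-SVP in the gas phase lies 3.1 kcal/mol under the calculated value.

Now let us ask where the count starts. For the very same saddle point we then write a barrier of 21.8 kcal/mol in electronic energy above the complex of the two partners at ωB97M-V/def2-TZVP//B3LYP-D3(BJ)/def2-SVP in the gas phase. How far apart do the two zeros lie? Counted from the complex of the two partners the barrier in electronic energy at B3LYP-D3(BJ)/def2-SVP in the gas phase is 8.6 kcal/mol higher than counted from the separated molecules. The depth of the complex is no sharp number here: in a double-zeta basis close partners borrow each other's basis functions, and that lowers both the complex and the transition state by a few kcal/mol against the separated molecules.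

Next we keep the structures and change the method. On the geometries optimised at B3LYP-D3(BJ)/def2-SVP, the saddle point's and those of the minima on both sides, the barrier in electronic energy above the separated molecules in the gas phase comes to 11.9 kcal/mol at B3LYP-D3(BJ)/def2-SVP, 16.7 kcal/mol at M06-2X/6-311+G(d,p), 11.4 kcal/mol at PBE0-D3(BJ)/def2-SVP, 14.7 kcal/mol at ωB97X-D/def2-SVP and 15.1 kcal/mol at ωB97M-V/def2-TZVP. We now set each method against the one that made the geometries. We begin here: in electronic energy in the gas phase, the change from B3LYP-D3(BJ)/def2-SVP to M06-2X/6-311+G(d,p)//B3LYP-D3(BJ)/def2-SVP raises the barrier, counted from the separated molecules, by 4.8 kcal/mol. The second comparison runs alongside it: in electronic energy in the gas phase, the change from B3LYP-D3(BJ)/def2-SVP to ωB97X-D/def2-SVP//B3LYP-D3(BJ)/def2-SVP raises the barrier, counted from the separated molecules, by 2.8 kcal/mol. The third completes the set: in electronic energy in the gas phase, the change from B3LYP-D3(BJ)/def2-SVP to PBE0-D3(BJ)/def2-SVP//B3LYP-D3(BJ)/def2-SVP moves the barrier, counted from the separated molecules, by 0.5 kcal/mol, which counts as about the same.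

The continuum media come in at the end of our list, one solvent and two models at a time. We start with this pair: going from the gas phase to a conductor-like polarizable continuum model of toluene at B3LYP-D3(BJ)/def2-SVP, in electronic energy, raises the barrier, counted from the separated molecules, by 1.4 kcal/mol, while going from the gas phase to the SMD (solvation model based on density) continuum model of toluene at B3LYP-D3(BJ)/def2-SVP, in electronic energy, raises the barrier, counted from the separated molecules, by 2.7 kcal/mol. The other pair stands beside it: going from the gas phase to a conductor-like polarizable continuum model of acetonitrile at B3LYP-D3(BJ)/def2-SVP, in electronic energy, raises the barrier, counted from the separated molecules, by 2.6 kcal/mol, while going from the gas phase to the SMD (solvation model based on density) continuum model of acetonitrile at B3LYP-D3(BJ)/def2-SVP, in electronic energy, raises the barrier, counted from the separated molecules, by 3.4 kcal/mol.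

Where does the step lead? The path ends with a reaction energy of -76.6 kcal/mol in electronic energy between the minima at the two ends of the path at ωB97M-V/def2-TZVP//B3LYP-D3(BJ)/def2-SVP in the gas phase. We add a reaction energy of -66.4 kcal/mol in electronic energy between the minima at the two ends of the path at B3LYP-D3(BJ)/def2-SVP in the gas phase. We also write down a reaction energy of -83.3 kcal/mol in electronic energy between the separate, relaxed molecules of the two sides at ωB97M-V/def2-TZVP//B3LYP-D3(BJ)/def2-SVP in the gas phase. The blind forecast of -74.0 kcal/mol for the reaction energy in electronic energy between the separate, relaxed molecules of the two sides at ωB97M-V/def2-TZVP//B3LYP-D3(BJ)/def2-SVP in the gas phase lies 9.3 kcal/mol over the calculated value.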